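On the left of `C=C/C=C/[c:6]1o[cH:1][cH:8][cH:5]1.FC(F)C[CH:4]=[O:3]>>C=C/C=C/[C@:6]12O[C@H:1]([CH:8]=[CH:5]1)[O:3][C@@H:4]2CC(F)F`, C6 of the furan ring carries the dienyl chain, C1 carries hydrogen, and the ring oxygen joins the two. The aldehyde partner brings C4, which carries the difluoroethyl group and is double-bonded to O3. As drawn, from left to right, this step is a hetero-Diels-Alder reaction of a diene with a heterodienophile. As drawn, C6-C4 forms and C1-O3 forms. C4-O3 drops to a single bond, C6-C5 and C8-C1 drop to single bonds, and C5-C8 rises to a double bond. The transition state is endo, and its ring of reacting atoms has six members.

The forecaster reasoned that the furan ring would give up its stabilisation. It reasoned that the dienyl chain on C6 would lose its conjugation with the ring. The forecaster thought that the carbonyl pi bond would be strong and would return less energy than an ordinary alkene partner. The forecaster judged that the difluoroethyl group would help the barrier somewhat, and that the net effect would be small. The forecaster concluded that the step would be difficult and that the product side would lie above the reactants in electronic energy.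

How high is the saddle point? Unless something else is named, barriers are counted from the separated molecules and given in electronic energy, in the gas phase, at ωB97M-V/def2-TZVP//B3LYP-D3(BJ)/def2-SVP. The calculation gives a barrier that comes to 25.7 kcal/mol in electronic energy above the separated molecules at ωB97M-V/def2-TZVP//B3LYP-D3(BJ)/def2-SVP in the gas phase. The blind forecast of 27.0 kcal/mol for the barrier in electronic energy above the separated molecules at ωB97M-V/def2-TZVP//B3LYP-D3(BJ)/def2-SVP in the gas phase lies 1.3 kcal/mol over the calculated value and counts as a hit.

This bare electronic energy is the starting point for the other kinds of energy. Zero-point energy is the vibrational energy that a molecule keeps even in its lowest vibrational state. That term brings a barrier that comes to 27.5 kcal/mol in electronic energy with zero-point energy above the separated molecules at ωB97M-V/def2-TZVP//B3LYP-D3(BJ)/def2-SVP in the gas phase. Next comes a barrier that comes to 26.6 kcal/mol in enthalpy above the separated molecules at ωB97M-V/def2-TZVP//B3LYP-D3(BJ)/def2-SVP in the gas phase. Free energy brings a barrier that comes to 41.3 kcal/mol in free energy (harmonic, 1 atm) above the separated molecules at ωB97M-V/def2-TZVP//B3LYP-D3(BJ)/def2-SVP in the gas phase. The treatment of the low modes gives a barrier that comes to 42.0 kcal/mol in free energy (low modes after Grimme, 1 atm) above the separated molecules at ωB97M-V/def2-TZVP//B3LYP-D3(BJ)/def2-SVP in the gas phase. The standard state comes last, with a barrier that comes to 39.4 kcal/mol in free energy (harmonic, 1 M) above the separated molecules at ωB97M-V/def2-TZVP//B3LYP-D3(BJ)/def2-SVP in the gas phase and a barrier that comes to 40.1 kcal/mol in free energy (low modes after Grimme, 1 M) above the separated molecules at ωB97M-V/def2-TZVP//B3LYP-D3(BJ)/def2-SVP in the gas phase.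

From where is the barrier counted? All of these values start from the separated molecules. The two partners also form a complex, and that minimum is a second starting point. Seen from it, the same saddle point has a barrier that comes to 30.2 kcal/mol in electronic energy above the complex of the two partners at ωB97M-V/def2-TZVP//B3LYP-D3(BJ)/def2-SVP in the gas phase. Beside it stand a barrier that comes to 31.3 kcal/mol in electronic energy with zero-point energy above the complex of the two partners at ωB97M-V/def2-TZVP//B3LYP-D3(BJ)/def2-SVP in the gas phase and a barrier that comes to 29.8 kcal/mol in enthalpy above the complex of the two partners at ωB97M-V/def2-TZVP//B3LYP-D3(BJ)/def2-SVP in the gas phase. The free-energy counterparts are a barrier that comes to 34.4 kcal/mol in free energy (harmonic, 1 atm) above the complex of the two partners at ωB97M-V/def2-TZVP//B3LYP-D3(BJ)/def2-SVP in the gas phase and a barrier that comes to 33.3 kcal/mol in free energy (low modes after Grimme, 1 atm) above the complex of the two partners at ωB97M-V/def2-TZVP//B3LYP-D3(BJ)/def2-SVP in the gas phase.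

What remains is where the step leads. The step has a reaction energy that comes to 3.3 kcal/mol in electronic energy between the separate, relaxed molecules of the two sides at ωB97M-V/def2-TZVP//B3LYP-D3(BJ)/def2-SVP in the gas phase. The blind forecast of 3.0 kcal/mol for the reaction energy in electronic energy between the separate, relaxed molecules of the two sides at ωB97M-V/def2-TZVP//B3LYP-D3(BJ)/def2-SVP in the gas phase lies 0.3 kcal/mol under the calculated value and counts as a hit. The path has a reaction energy that comes to 9.8 kcal/mol in electronic energy between the minima at the two ends of the path at ωB97M-V/def2-TZVP//B3LYP-D3(BJ)/def2-SVP in the gas phase. The path also shows a reaction energy that comes to 18.5 kcal/mol in electronic energy between the minima at the two ends of the path at B3LYP-D3(BJ)/def2-SVP in the gas phase.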